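`CO[C:5]([CH:6]=[CH2:7])=[CH2:8].N#C/[CH:1]=[CH:4]/Cl`

Let me start with the bonds. C7-C4 forms. C8-C1 forms. Those are the two new links between the molecules. Inside the diene `CO[C:5]([CH:6]=[CH2:7])=[CH2:8]`, C7-C6 drops to a single bond and C5-C8 drops to a single bond. C6-C5 rises to a double bond. In the other molecule, `N#C/[CH:1]=[CH:4]/Cl`, C4-C1 drops to a single bond. I commit to that bookkeeping and check it against the product, `CO[C:5]1=[CH:6][CH2:7][C@@H:4](Cl)[C@H:1](C#N)[CH2:8]1`. C5 still carries the methoxy group. C4 carries the chlorine, C1 the cyano group, and the two are neighbours. Good.

Now the shape of the crossing. At the saddle point the reacting atoms C1, C4, C7, C6, C5 and C8 form a ring of six atoms, and the approach is endo. The saddle point and the minima on both sides were optimised at B3LYP-D3(BJ)/def2-SVP in the gas phase. Every other level I look at is a single point on those geometries.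

How high is the barrier? And how does the number differ when I change the level? I need a convention before any energy: what follows is electronic energy at B3LYP-D3(BJ)/def2-SVP in the gas phase wherever nothing else is named, with each barrier counted from the separated molecules.

I take the geometry's own level as my reference. For the climb, the calculation finds a 14.3 kcal/mol barrier in electronic energy above the separated molecules at B3LYP-D3(BJ)/def2-SVP in the gas phase. For the whole step it returns a reaction energy in electronic energy between the separate, relaxed molecules of the two sides at B3LYP-D3(BJ)/def2-SVP in the gas phase that comes to -48.3 kcal/mol.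

Next I change the name of the level, one at a time. I begin with the pair that share a functional and differ in basis set. On the same geometries I get a 16.8 kcal/mol barrier in electronic energy above the separated molecules at M06-2X/6-31G(d)//B3LYP-D3(BJ)/def2-SVP in the gas phase. Set against my reference, in electronic energy in the gas phase, the change from B3LYP-D3(BJ)/def2-SVP to M06-2X/6-31G(d)//B3LYP-D3(BJ)/def2-SVP raises the barrier, counted from the separated molecules, by 2.5 kcal/mol. The two sides of the step are separated by a reaction energy in electronic energy between the separate, relaxed molecules of the two sides at M06-2X/6-31G(d)//B3LYP-D3(BJ)/def2-SVP in the gas phase that comes to -54.2 kcal/mol.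

Now its partner in the pair. Here I read an 18.2 kcal/mol barrier in electronic energy above the separated molecules at M06-2X/6-311+G(d,p)//B3LYP-D3(BJ)/def2-SVP in the gas phase. Against the reference again, in electronic energy in the gas phase, the change from B3LYP-D3(BJ)/def2-SVP to M06-2X/6-311+G(d,p)//B3LYP-D3(BJ)/def2-SVP raises the barrier, counted from the separated molecules, by 3.9 kcal/mol. The step as a whole comes with a reaction energy in electronic energy between the separate, relaxed molecules of the two sides at M06-2X/6-311+G(d,p)//B3LYP-D3(BJ)/def2-SVP in the gas phase that comes to -50.9 kcal/mol.

One level is left. What does it make of this step? On the same geometries it has a 19.0 kcal/mol barrier in electronic energy above the separated molecules at ωB97X-D/def2-SVP//B3LYP-D3(BJ)/def2-SVP in the gas phase. For the step from end to end it has a reaction energy in electronic energy between the separate, relaxed molecules of the two sides at ωB97X-D/def2-SVP//B3LYP-D3(BJ)/def2-SVP in the gas phase that comes to -55.5 kcal/mol. And measured from where I started, in electronic energy in the gas phase, the change from B3LYP-D3(BJ)/def2-SVP to ωB97X-D/def2-SVP//B3LYP-D3(BJ)/def2-SVP raises the barrier, counted from the separated molecules, by 4.7 kcal/mol.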